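`[Pd+:5](<-[OH:2][B-:4]1([c:6]2ccc(F)cc2)OCCO1)(<-[P:3](C)(C)C)[c:1]1c(S(=O)(=O)n2cc(c3cc(ccc23)N2CCNCC2)C(F)F)cccc1>>[Pd:5](<-[P:3](C)(C)C)(<-[OH:2][B:4]1OCCO1)([c:6]1ccc(F)cc1)[c:1]1c(cccc1)S(=O)(n1cc(c2cc(ccc21)N1CCNCC1)C(F)F)=O` You asked which group moves in this step, and the drawing itself answers that. Both geometries and energies were computed with OrbMol v2 (a neural network potential). Start at the far end, at the saturated six-membered ring with two nitrogens. It hangs on the benzene half of an indole, whose five-membered ring carries a difluoromethyl group. The indole nitrogen holds a sulfonyl group, and that sulfur leads to a benzene ring whose neighbouring carbon, C1, sits on Pd5. Pd5 has two other partners. P3 belongs to trimethylphosphine. O2 is a hydroxy oxygen that also sits on B4, and B4 belongs to a five-membered ring with two further oxygens and an ethylene bridge. B4 also carries C6, the attachment point of a fluorophenyl ring, and that ring is the traveller. The step is an aryl transfer from boron to palladium (a transmetalation). Pd5-C6 forms and C6-B4 breaks. Does C6 reach the metal before the step begins? At the start C6 is bound to B4 and already reaches the fourth site on Pd5. Only this step of the coupling was computed, starting from the bound boronate. How do the two bonds trade places? Before the step Pd5-C6 is 2.44 Å, at the saddle point 2.18 Å, after the step 2.08 Å. C6-B4 goes from 1.64 Å before the step to 1.98 Å at the saddle. What happens to the link between boron and O2? At the saddle point B4-O2 reads 1.46 Å; it is 1.56 Å before the step and 1.38 Å after the step. And the other bonds on the metal? Before the step Pd5-O2 is 2.12 Å, at the saddle point 2.14 Å. Before the step Pd5-P3 is 2.23 Å, at the transition state 2.29 Å, after the step 2.35 Å. Where does C6 settle on the metal? At the transition state C6 stands opposite P3, and O2 opposite C1. The angle P3-Pd5-C6 is 165° at the saddle and 173° after the step. What does the step cost? Numbers mean gas-phase electronic energy, counted from the starting form. This step carries a barrier of 12.2 kcal/mol. The path was traced from a single initial conformer. Counted from the start, the final form is 3.3 kcal/mol lower. The same saddle point gives 15.5 kcal/mol for the reverse step. The potential approximates ωB97M-V in def2-TZVPD.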